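`CS/[CH:5]=[CH:4]/[CH:1]=[CH2:3].Clc1ccccc1[CH:7]=[O:8]`

What does changing the group on C7 from propyl to 2-chlorophenyl do to the barrier and the transition state of this ring closure? The reaction as drawn for the 2-chlorophenyl member is `CS/[CH:5]=[CH:4]/[CH:1]=[CH2:3].Clc1ccccc1[CH:7]=[O:8]>>CS[C@@H:5]1[CH:4]=[CH:1][CH2:3][C@H:7](c2ccccc2Cl)[O:8]1`, and the propyl member takes `CCC[CH:7]=[O:8]` as its aldehyde. In the diene `[CH2:3]=[CH:1]/[CH:4]=[CH:5]/SC` a methylthio group sits on C5, a reacting atom. The changed group sits directly on C7, the carbonyl carbon, which is also a reacting atom. C3-C7 and C5-O8 form, so a ring of six atoms closes. C1-C4 rises to a double bond, while C3-C1, C4-C5 and C7-O8 drop to single bonds.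

The forecaster reasoned that electrons should flow from the diene into the empty orbital of the carbonyl group. It expected the barrier to drop as C7 became more electrophilic and that orbital sank lower. The propyl chain should make the aldehyde a reluctant partner and leave its empty orbital high. Conjugation with the ring and the inductive pull of the chlorine should lower that orbital in the 2-chlorophenyl aldehyde. The forecaster judged that this activation should outweigh the conjugation lost at C7. The forecaster concluded that the 2-chlorophenyl member should have the lower barrier, and it guessed a size for the gap.

Unless something else is named, barriers are counted from the separated molecules and given in electronic energy, in the gas phase, at ωB97M-V/def2-TZVP//B3LYP-D3(BJ)/def2-SVP. As to the order of the two members, the blind forecast that the 2-chlorophenyl member would have the lower barrier holds: the barrier in electronic energy above the separated molecules at ωB97M-V/def2-TZVP//B3LYP-D3(BJ)/def2-SVP in the gas phase for the propyl member, 21.8 kcal/mol, is higher than that for the 2-chlorophenyl member, 17.4 kcal/mol. The blind forecast of 2.5 kcal/mol for the gap by which the 2-chlorophenyl member would lie below the other, both barriers taken in electronic energy above the separated molecules at ωB97M-V/def2-TZVP//B3LYP-D3(BJ)/def2-SVP in the gas phase, came out 1.9 kcal/mol too small, which counts as a hit. In the calculation, the barrier in electronic energy above the separated molecules at ωB97M-V/def2-TZVP//B3LYP-D3(BJ)/def2-SVP in the gas phase of the propyl member lies 4.4 kcal/mol above that of the 2-chlorophenyl member.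

Each transition state is endo, with the reacting atoms in a ring of six atoms. By bond order is meant the Wiberg bond order in the IAO basis, by charge the IAO charge, at B3LYP-D3(BJ)/def2-SVP. The bond to ask about next is C3-C7, at the atom carrying the changed group, and then C5-O8. At the transition state of the 2-chlorophenyl member, C3-C7 is further along than C5-O8, and at the transition state of the propyl member, C3-C7 is further along than C5-O8. On how evenly the two bonds form, the synchronicity at the transition state of the 2-chlorophenyl member, 0.69, is larger than that at the transition state of the propyl member, 0.62. The carbon bearing the changed group shows C7 with a charge of 0.16 e at the transition state of the 2-chlorophenyl member and C7 with a charge of 0.18 e at the transition state of the propyl member. For the remaining reacting atoms, the two members are about the same in the mean share of their change in bond order that the two forming bonds have made, the charge on C3, the charge on C5 and the charge on O8, all at the transition state. Where the step ends, the reaction energy in electronic energy between the separate, relaxed molecules of the two sides at ωB97M-V/def2-TZVP//B3LYP-D3(BJ)/def2-SVP in the gas phase for the 2-chlorophenyl member, -26.9 kcal/mol, and that for the propyl member, -26.4 kcal/mol, are about the same. Last, for the level used for the geometries, the barrier in electronic energy above the separated molecules at B3LYP-D3(BJ)/def2-SVP in the gas phase for the 2-chlorophenyl member, 12.7 kcal/mol, is lower than that for the propyl member, 16.9 kcal/mol.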